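Question: follow the step `COC(=O)C[N+:1](=[CH2:4])[O-:5].CO/[CH:9]=[CH:2]/C>>COC(=O)C[N:1]1[CH2:4][C@H:2](C)[C@@H:9](OC)[O:5]1` along its path, from the structures to the barrier.

Answer: start at the reactant end, with the two partners as drawn. One partner is `COC(=O)C[N+:1](=[CH2:4])[O-:5]`. Its central atom N1 carries a formal positive charge and is double-bonded to the methylene carbon C4. O5 is singly bonded to N1 and carries a formal negative charge. The third substituent on N1 is a methylene group that bears the ester group. The other partner is `CO/[CH:9]=[CH:2]/C`. Its double bond joins C9, which bears the methoxy group, to C2, which bears the methyl group.

As drawn, from left to right, this step is a 1,3-dipolar cycloaddition of a nitrone to an alkene.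

The product as drawn is `COC(=O)C[N:1]1[CH2:4][C@H:2](C)[C@@H:9](OC)[O:5]1`. Its ring has five members: N1, C4, C2, C9 and O5, in that sequence, with O5 bonded back to N1. The ester side chain stays on N1, the methyl group on C2 and the methoxy group on C9.

Reading the two sides against each other, two bonds form: C4-C2 and O5-C9. C4-N1 drops to a single bond, and C2-C9 drops to a single bond. So C4 and O5, the two ends of the unit around N1, each find one carbon of the alkene double bond: C4 joins C2, and O5 joins C9. The transition state on this path is endo, with the methyl group as reference, and the reacting atoms form a ring of five atoms in it.

Here the level is B3LYP-D3(BJ)/def2-SVP in the gas phase, energies are told in electronic energy and a barrier is measured from the complex of the two partners, save where something else is named. Bond orders are Wiberg bond orders in the IAO basis. The path has a single stage.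

Along the path the atoms to look at are C4 and C2, and O5 and C9. At 26% of the stretch of the path in which the bonds change, the electronic energy at B3LYP-D3(BJ)/def2-SVP in the gas phase is 9.8 kcal/mol above the complex of the two partners, with C4-C2 at 2.26 Å (bond order 0.25), O5-C9 at 2.39 Å (0.16). Where does the transition state lie? The transition state comes at 37% of the stretch of the path in which the bonds change. How high is the barrier there? The calculation gives an 11.2 kcal/mol barrier at B3LYP-D3(BJ)/def2-SVP in the gas phase, in electronic energy, above the complex of the two partners. Beside it stands a 14.0 kcal/mol barrier at ωB97M-V/def2-TZVP//B3LYP-D3(BJ)/def2-SVP in the gas phase, in electronic energy, above the complex of the two partners. How far have the two forming bonds changed at the transition state? At the transition state the two forming bonds stand, on average, at 34% of their change in bond order; under 40% counts as early and over 60% as late, so it is early; the per cent of the stretch measures something else, the place on the way.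

Now look again at C4-C2 and O5-C9. At 48% of the stretch of the path in which the bonds change, the electronic energy at B3LYP-D3(BJ)/def2-SVP in the gas phase is 9.0 kcal/mol above the complex of the two partners, with C4-C2 at 1.93 Å (bond order 0.61), O5-C9 at 2.19 Å (0.37). The path goes on beyond the point at 48% of that stretch: the energy there is still 38.9 kcal/mol above the minimum at the product end of the path. The whole step has a -29.9 kcal/mol reaction energy at B3LYP-D3(BJ)/def2-SVP in the gas phase, in electronic energy, between the minima at the two ends of the path.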